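Look at the board, everyone: `N#C[C:1]1=[C:11](C#N)[C@@:2]2(c3cccnc3)[CH:4]=[CH:10][C@@H:6]1[CH2:3][CH2:5]2>>N#C[c:1]1[c:11](C#N)[c:2](-c2cccnc2)[cH:4][cH:10][cH:6]1.[CH2:3]=[CH2:5]`. The step drawn here, read from left to right, is a retro-Diels-Alder loss of an alkene from a bicyclooctadiene to an arene.

Start with what you can read off the drawing. What sits on the bridgehead C2? A pyridine ring, joined through a ring carbon that stands one carbon away from the ring nitrogen. The other bridgehead, C6, carries a hydrogen. C11, next to C2, bears a cyano group, and C1, next to C6, bears a second one; C11 and C1 are joined by a double bond. How else are C2 and C6 connected? Through two further two-carbon bridges. One runs through C4 and C10, which each bear one hydrogen and share a double bond. The other runs through the methylene groups C5 and C3, joined by a single bond, with C5 on C2 and C3 on C6.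

Which bonds break? C2-C5 and C6-C3, the two links between the methylene bridge and the bridgeheads. C3-C5 rises to a double bond, and this pair of carbons is the ethene, `C=C`. What happens in the six carbons of the other two bridges and the bridgeheads? C2-C11, C2-C4, C1-C6 and C6-C10 gain double-bond character. C11-C1 and C10-C4 are drawn double in the reactant and become ring bonds of the arene. No bond of the pyridine ring or of the cyano groups changes.

What is new in `N#C[c:1]1[cH:6][cH:10][cH:4][c:2](-c2cccnc2)[c:11]1C#N`? The aromaticity of the six-membered carbon ring, which has the pyridine ring on C2, cyano groups on the neighbouring carbons C11 and C1, and one hydrogen each on C4, C10 and C6.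

Both barriers count from the reactant at its lowest located minimum, at B3LYP-D3(BJ)/def2-SVP in the gas phase, with geometries and harmonic frequencies of that level; in this class one molecule passes through the saddle point. The energy that vibrations keep at absolute zero, the zero-point energy, differs between starting point and saddle point: that difference is added. 28.0 kcal/mol in electronic energy, 25.3 kcal/mol with zero-point energy: a correction of -2.7 kcal/mol. In the 113 reactions counted for this class the median correction is -2.7 kcal/mol, four in five from -3.0 kcal/mol to -2.5 kcal/mol. For a further reaction of the class: its electronic barrier less 2.7 kcal/mol, margin 0.3 kcal/mol: enough in at least four of five counted reactions. For this reaction the median correction gives 25.3 kcal/mol, the computed barrier 25.3 kcal/mol: a gap of 0.0 kcal/mol, inside the margin.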